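In `C/[N:4]=[C:5](C(F)F)/[CH:7]=[CH:2]\[O:1][Si:8](C)(C)C>>C[N:4](/[C:5](C(F)F)=[CH:7]\[CH:2]=[O:1])[Si:8](C)(C)C` one bond has to be made, N4-Si8, and one has to be broken, O1-Si8. The step drawn here, read from left to right, is a 1,5-shift of a silyl group from oxygen to nitrogen. The reactant is a neutral open-chain molecule that combines a silyl enol ether with an imine. Its backbone is the five-atom chain O1, C2, C7, C5, N4, with a double bond between C2 and C7 and a second double bond between C5 and N4. At one end of this chain, O1 carries Si8, the silicon of a trimethylsilyl group, whose three methyl groups stay on it in the step. At the other end, N4 carries a methyl group and has no bond to silicon. C5 bears a difluoromethyl group, which stands outside the changing bonds, and C2 and C7 bear one hydrogen each. As drawn, C5 and O1 lie cis across the double bond between C2 and C7, and the methyl group on N4 lies trans to C7 across the imine double bond. Four bonds of the backbone change their order. C2-O1 rises to a double bond, which makes C2 an aldehyde carbon with O1 as its carbonyl oxygen. C7-C2 drops to a single bond. C5-C7 rises to a double bond, and N4-C5 drops to a single bond. The product is thus an enamine and an aldehyde in one chain, and N4 now bears the methyl group, the trimethylsilyl group and C5. As drawn, N4 and C2 lie cis across the new double bond between C5 and C7. Geometries from B3LYP-D3(BJ)/def2-SVP; on them electronic energies in the gas phase, barriers from the reactant at its lowest located minimum. This step's barrier is 12.1 kcal/mol at M06-2X/def2-TZVP and 11.2 kcal/mol at ωB97M-V/def2-TZVP: it moves by -0.9 kcal/mol. That move has a median of -1.2 kcal/mol in its class (49 steps computed alike) and runs from -1.9 kcal/mol to -0.6 kcal/mol in eight of ten: this step lies inside that span. What to allow for on a next step of this class computed alike: 0.7 kcal/mol around the barrier at M06-2X/def2-TZVP with the class's median added, as in eight of ten or more of these steps. For this step too the sum came within the allowance: 10.9 kcal/mol, 0.3 kcal/mol from its barrier at ωB97M-V/def2-TZVP; taken as it is, the barrier at M06-2X/def2-TZVP misses that at ωB97M-V/def2-TZVP by 0.9 kcal/mol; this step is one of the 49 steps counted.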